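The bonds to be made and broken can be read off `c1ccc([C:8]#[N+:7][CH2-:9])cc1.Brc1ccc([C:4]#[CH:1])cc1>>Brc1ccc([C:4]2=[CH:1][C:8](c3ccccc3)=[N:7][CH2:9]2)cc1`. As drawn, from left to right, this step is a 1,3-dipolar cycloaddition of a nitrile ylide to an alkyne.

Two bonds form, C8-C1 and C9-C4, and both are new carbon-carbon bonds. None breaks as drawn: C1-C4 drops to a double bond and stays in place as a link between its two carbons.

Take the ylide partner. Its reacting part is a chain of three atoms, C8, N7 and C9. C8 carries a phenyl ring and is tied to N7 by a triple bond. N7 bears the formal positive charge. C9 is a methylene end with two hydrogens and the formal negative charge, and a single bond joins it to N7.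

The alkyne partner brings its two carbons, C1 and C4, joined by a triple bond. C1 is the terminal carbon and carries one hydrogen. C4 carries a benzene ring with a bromine para to the alkyne.

The pairing is set by the labels: the phenyl-bearing end of the ylide meets the hydrogen-bearing carbon of the alkyne, and the methylene end meets the carbon that bears the bromophenyl ring.

What is new in the product is a five-membered ring of four carbons and one nitrogen, closed through C8-C1 and C9-C4. The carbon-nitrogen triple bond of the ylide is now drawn as a double bond, C9 is a neutral ring methylene, and the formal charges are gone. The phenyl ring stays on C8 and the bromophenyl ring on C4.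

Both barriers are electronic energies in the gas phase, counted from the separated molecules, on geometries from B3LYP-D3(BJ)/def2-SVP. At M06-2X/def2-TZVP this step's barrier is 8.0 kcal/mol, at ωB97M-V/def2-TZVP 7.9 kcal/mol: a move by -0.1 kcal/mol. For that change the class's median is -0.3 kcal/mol over 50 steps computed alike; eight of ten lie between -0.8 kcal/mol and +0.2 kcal/mol; this step lies inside that span. The class's median move, -0.3 kcal/mol, is small: what counts on a next step of this class computed alike is the allowance: the barrier at M06-2X/def2-TZVP with the median added came within 0.5 kcal/mol of the barrier at ωB97M-V/def2-TZVP in eight of ten or more of these steps. For this step the sum is 7.7 kcal/mol and the barrier at ωB97M-V/def2-TZVP 7.9 kcal/mol: 0.2 kcal/mol apart, within the allowance; with nothing added the two barriers lie 0.1 kcal/mol apart; this step is one of the 50 steps counted.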